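`C[C@H:3](Cl)[C:1](=O)[N:8]=[N+:2]=[N-:9]>>C[C@H:3](Cl)[N:8]=[C:1]=O.[N:2]#[N:9]`

`COC[C@H:3](C)[C:1](=O)[N:8]=[N+:2]=[N-:9]>>COC[C@H:3](C)[N:8]=[C:1]=O.[N:2]#[N:9]`

The pair shown is made of two reactions of a single class: each time, from left to right as drawn, a Curtius rearrangement.

Both members share one reacting core: an acyl azide unit in which C1 carries a carbonyl oxygen and the chain N8, N2, N9, with C3 bonded to C1. On the left-hand side of each reaction stands that acyl azide as a single molecule. On the right-hand side stand two molecules: an isocyanate, in which C3 is attached to N8 and N8 to C1, and a molecule of dinitrogen made of N2 and N9. The right-hand side has a bond that the left-hand side lacks: C3-N8 forms. C3-C1 breaks, and N8-N2 breaks. C1-N8 is drawn single on the left and double on the right, and N2-N9 is drawn double on the left and triple on the right. The group that is changed sits on C3, an atom whose bonds change, on both sides of each reaction. In the chloro member C3 bears a chlorine atom. In the methoxymethyl member C3 bears a methoxymethyl group, whose methylene carbon is bonded directly to C3 and whose oxygen and terminal methyl lie further off.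

Either member's reaction energy is a difference between the separate, relaxed molecules of the two sides: right-hand side less left-hand side; only the kind of energy changes; level and medium stay B3LYP-D3(BJ)/def2-SVP and the gas phase; lower means further towards the negative; at 1.0 kcal/mol or less apart, two reaction energies are too close to call; neither kind of energy has structures of its own: structures and harmonic frequencies are those of B3LYP-D3(BJ)/def2-SVP; each free energy is that of ideal gases at 1 atm and 298.15 K; one molecule ends as two in both reactions: translation and rotation are gained at the cost of vibration, a gain of entropy that the free energy counts and the electronic energy does not.

The chloro member has a reaction energy of -46.8 kcal/mol in electronic energy, the methoxymethyl member one of -46.1 kcal/mol; with a difference of 0.7 kcal/mol no lower member is named.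

In free energy, -59.6 kcal/mol is computed as the reaction energy of the chloro member, -58.1 kcal/mol as that of the methoxymethyl member; the difference comes to 1.5 kcal/mol, and the lower value belongs to the chloro member.

Run the methoxymethyl member's reaction forwards and the chloro member's backwards, on paper: the energy of that exchange is the methoxymethyl member's reaction energy less the chloro member's.

The step from electronic energy to free energy changes the reaction energy of the chloro member by -12.8 kcal/mol and that of the methoxymethyl member by -12.0 kcal/mol; the difference was +0.7 kcal/mol and becomes +1.5 kcal/mol: a change of 0.8 kcal/mol.

For this class the count runs over 297 pairs, which draw on 203 reactions: the median shift of a reaction energy is 12.7 kcal/mol in size, the median change of a difference 0.4 kcal/mol; eight in ten differences change by 0.8 kcal/mol or less; for the 148 pairs that can be ranked in electronic energy, the ranking in free energy is the same in 126, reversed in none and too close to call in 22; the pairs counted for the class include this pair.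

If a further pair from the class is to be judged, the difference in electronic energy is kept as the estimate in free energy, with 0.8 kcal/mol either way covering eight cases out of ten; the lower member stays the lower in 126 of 148 pairs that can be ranked; a difference changes by 0.4 kcal/mol in the median, a reaction energy on its own shifts by 12.7 kcal/mol: at least twice as much; the accuracy of the harmonic treatment is not what these counts test.

The rule, applied to this pair, misses by 0.8 kcal/mol, within the 0.8 kcal/mol allowed; the call is too close in electronic energy; in free energy the lower reaction energy belongs to the chloro member.

How often such an estimate holds was counted on some computed cases of the class; for further cases it may hold less often.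

B3LYP-D3(BJ)/def2-SVP puts the electronic reaction energies too high: on the same geometries ωB97M-V/def2-TZVP gives -55.7 kcal/mol for the chloro member and -55.1 kcal/mol for the methoxymethyl member.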